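Start with the two molecules as drawn. The diene `Cl/[CH:7]=[CH:6]/[CH:2]=[CH2:5]` carries a chlorine on C7, one end of its four-carbon chain, while the other end, C5, is a plain methylene. The alkene `CNC(=O)[CH:8]=[CH2:1]` has the methylamide group on C8, and C1 is its unsubstituted methylene end. The product `CNC(=O)[C@H:8]1[C@@H:7](Cl)[CH:6]=[CH:2][CH2:5][CH2:1]1` is a cyclohexene in which the chlorine and the amide stand on neighbouring ring carbons.

Reading from one side to the other, C5-C1 forms and C7-C8 forms, the two new bonds of the ring. C5-C2 drops to a single bond, C6-C7 drops to a single bond and C1-C8 drops to a single bond, while C2-C6 rises to a double bond. At the saddle point the reacting atoms form a ring of six atoms, with the diene s-cis and the approach endo.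

The saddle point and the minima on both sides were optimised at B3LYP-D3(BJ)/def2-SVP in the gas phase. Every other level named below is a single point on those geometries. A chemist who picks such a number out of a paper wants to know two things. How high is the barrier at each of these levels? And by how much does each one differ from the value at the level of the geometry?

A word on conventions: unless something else is named, an energy here is an electronic energy at B3LYP-D3(BJ)/def2-SVP in the gas phase, and a barrier is counted from the separated molecules.

For the climb to this saddle point, the barrier in electronic energy above the separated molecules in the gas phase, always with the saddle point and the minima on both sides as optimised at B3LYP-D3(BJ)/def2-SVP, comes to 8.6 kcal/mol at B3LYP-D3(BJ)/def2-SVP, 20.7 kcal/mol at B3LYP/6-31G(d), 20.0 kcal/mol at B3LYP/def2-SVP, 9.3 kcal/mol at B3LYP-D3(BJ)/6-31G(d), 7.1 kcal/mol at PBE0-D3(BJ)/def2-SVP and 13.4 kcal/mol at ωB97X-D/def2-SVP.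

The reaction energies get a paragraph of their own. The geometry's own level yields a reaction energy of -47.5 kcal/mol in electronic energy between the separate, relaxed molecules of the two sides at B3LYP-D3(BJ)/def2-SVP in the gas phase. The first of the single points leads to a reaction energy of -37.5 kcal/mol in electronic energy between the separate, relaxed molecules of the two sides at B3LYP/6-31G(d)//B3LYP-D3(BJ)/def2-SVP in the gas phase. Next stands a reaction energy of -37.8 kcal/mol in electronic energy between the separate, relaxed molecules of the two sides at B3LYP/def2-SVP//B3LYP-D3(BJ)/def2-SVP in the gas phase. Then comes a reaction energy of -47.2 kcal/mol in electronic energy between the separate, relaxed molecules of the two sides at B3LYP-D3(BJ)/6-31G(d)//B3LYP-D3(BJ)/def2-SVP in the gas phase. The two remaining levels give a reaction energy of -56.9 kcal/mol in electronic energy between the separate, relaxed molecules of the two sides at PBE0-D3(BJ)/def2-SVP//B3LYP-D3(BJ)/def2-SVP in the gas phase and a reaction energy of -54.1 kcal/mol in electronic energy between the separate, relaxed molecules of the two sides at ωB97X-D/def2-SVP//B3LYP-D3(BJ)/def2-SVP in the gas phase.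

Now the shifts of the barrier, in the same order of levels. In electronic energy in the gas phase, the change from B3LYP-D3(BJ)/def2-SVP to B3LYP/6-31G(d)//B3LYP-D3(BJ)/def2-SVP raises the barrier, counted from the separated molecules, by 12.2 kcal/mol. In electronic energy in the gas phase, the change from B3LYP-D3(BJ)/def2-SVP to B3LYP/def2-SVP//B3LYP-D3(BJ)/def2-SVP raises the barrier, counted from the separated molecules, by 11.5 kcal/mol. In electronic energy in the gas phase, the change from B3LYP-D3(BJ)/def2-SVP to B3LYP-D3(BJ)/6-31G(d)//B3LYP-D3(BJ)/def2-SVP moves the barrier, counted from the separated molecules, by 0.7 kcal/mol, which counts as about the same. In electronic energy in the gas phase, the change from B3LYP-D3(BJ)/def2-SVP to PBE0-D3(BJ)/def2-SVP//B3LYP-D3(BJ)/def2-SVP lowers the barrier, counted from the separated molecules, by 1.5 kcal/mol. In electronic energy in the gas phase, the change from B3LYP-D3(BJ)/def2-SVP to ωB97X-D/def2-SVP//B3LYP-D3(BJ)/def2-SVP raises the barrier, counted from the separated molecules, by 4.8 kcal/mol. Outside that comparison, ωB97M-V/def2-TZVP, which benchmarks usually find more accurate, gives this step a barrier of 16.2 kcal/mol and a reaction energy of -47.9 kcal/mol on the same geometries.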